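`CC[C@@H:1]([CH2:7]C(F)(F)F)[N+:3](C)(C)[O-:5]`

Bonds to track: H7-O5, H7-C7 and C1-N3, all in `CC[C@@H:1]([CH2:7]C(F)(F)F)[N+:3](C)(C)[O-:5]>>CC/[CH:1]=[CH:7]\C(F)(F)F.C[N:3](C)[OH:5]`. The step drawn here, read from left to right, is a Cope elimination. H7-O5 forms, H7-C7 breaks and C1-N3 breaks; H7 passes from C7 to O5, and C7-C1 rises to a double bond. The reactant is one molecule, an amine oxide: N3 carries a formal plus charge, two methyl groups, C1 and O5, and O5 carries a formal minus charge and has N3 as its one partner. C1 is a stereocentre bearing a hydrogen, an ethyl group, C7 and N3. C7 is a methylene carbon bearing H7, a second hydrogen and the trifluoromethyl group. Two products stand on the right. One is the alkene, with the ethyl group on C1 and the trifluoromethyl group on C7 drawn cis across the double bond, and one hydrogen on each of those carbons. The other is dimethylhydroxylamine, with N3 bonded to two methyl groups and O5, and O5 bonded to the former H7. Neither product carries a formal charge. The geometries are those optimised in the gas phase, and a solvent model enters by single-point energies on them; barriers are heights above the reactant at its lowest located minimum; every barrier here is an electronic energy at B3LYP-D3(BJ)/def2-SVP. For this step a barrier of 12.6 kcal/mol in the gas phase stands beside one of 15.9 kcal/mol in a conductor-like polarizable continuum model of acetonitrile: the change of medium shifts the barrier by +3.3 kcal/mol. Taking the 86 counted steps of the class together, the median shift of the barrier is +4.5 kcal/mol; eight of ten lie between +2.5 kcal/mol and +5.6 kcal/mol; this step, itself counted, lies within that span. Turning to a further step of this class, add 4.5 kcal/mol to the value in the gas phase, and the result estimates that step's barrier in the conductor-like model of acetonitrile, plus or minus 2.0 kcal/mol (so far does the span reach from its median); the margin tells how well the one medium's barrier can stand in for the other's, nothing on the continuum model's accuracy. Taking this step as the case, 12.6 kcal/mol plus 4.5 kcal/mol is 17.1 kcal/mol, beside 15.9 kcal/mol computed in the conductor-like model of acetonitrile; the two lie 1.2 kcal/mol apart, inside the margin; with nothing added the gap would be 3.3 kcal/mol.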